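What would somebody think who sees only the reactant `C=[N:5][CH:1](C)[NH:2][C:3]#N` and the two products `[H]/[N:2]=[CH:1]/C` and `C=[N:5][C:3]#N`? The forecaster pictured a four-centre exchange in which the cyano group changes from one nitrogen to the other. What can be read off the drawings themselves? In the reactant C1 bears a methyl group and two nitrogens, N5 and N2, and N2 bears the cyano carbon C3. In the products N5-C3 is a new bond, N2-C3 breaks, C1-N5 breaks, and C1-N2 rises to a double bond. The four reacting atoms form a ring of four at the saddle point.

What has to be known to guess the height of the barrier? The forecaster reasoned that C3 would accept the lone pair of N5. It thought that the lone pair on N2 would push toward C1 as the bond from C1 to N5 lengthens, and that the methyl group would steady positive character on C1. The forecaster argued that the small ring would allow only poor overlap, so the barrier should stand above that of a pericyclic process in a wider ring and below that of a plain homolysis. And where would the saddle point lie between the two sides? The forecaster judged that the step would have nothing strongly pulling it toward products, so it expected a central transition state. For the lengths, the forecaster expected the breaking bond from C1 to N5 to be clearly stretched. It expected the new bond from N5 to C3 to be somewhat shorter than that, since it thought the attack on the cyano carbon would run slightly ahead of the cleavage.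

Now the geometry. How long are the three bonds that form and break? The calculation gives N5-C3 at 1.47 Å and N2-C3 at 1.73 Å and C1-N5 at 1.86 Å at the transition state. Lengths alone leave open what share of its change each bond shows, and that needs a definition: by bond order is meant the Wiberg bond order in the IAO basis, by charge the IAO charge, at B3LYP-D3(BJ)/def2-SVP on the data set's geometries. With that in hand, the calculation gives an N5-C3 bond order of 0.91 at the transition state, an N2-C3 bond order of 0.57 and a C1-N5 bond order of 0.52. The fourth bond of the ring shows a C1-N2 bond order of 1.27. On the share of change in each: N5-C3 stands at 73% of its change in bond order, N2-C3 stands at 53% of its change in bond order, and C1-N5 stands at 49% of its change in bond order. On the two breaking bonds: N2-C3 and C1-N5 are about equally far along at the transition state. For the three as a group, on average the three forming and breaking bonds stand at 58% of their change in bond order at the transition state, and the calculation adds a synchronicity of 0.87 at the transition state.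

Where does charge sit in the ring? The calculation finds a charge of 0.18 e on C3 at the transition state and a charge of -0.47 e on N2. On the other two ring atoms it finds a charge of 0.13 e on C1 and a charge of -0.12 e on N5.

Before any energy, what is the convention? It is this: barriers are counted from the reactant as the data set optimised it on its own; unless something else is named they are given in electronic energy, in the gas phase, at B3LYP-D3/TZVP. Bond orders and charges are ours, at B3LYP-D3(BJ)/def2-SVP on the geometries of the RGD1 data set; the energies are that set's own, at B3LYP-D3/TZVP; the set assigned the saddle point to this reaction with a trained classifier, and it reports no path followed from it at a DFT level. How high, then, is the climb? The calculation gives a barrier in electronic energy at B3LYP-D3/TZVP in the gas phase (above the reactant as the data set optimised it on its own) that comes to 64.6 kcal/mol. What separates the two sides? The calculation gives a reaction energy in electronic energy at B3LYP-D3/TZVP in the gas phase (between the molecules of the two sides, each as the data set optimised it on its own) that comes to 18.0 kcal/mol. For the way back it gives a 46.6 kcal/mol reverse barrier in electronic energy at B3LYP-D3/TZVP in the gas phase (above the separate products, each as the data set optimised it on its own).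

That leaves the verdicts, item by item. On the barrier: the blind forecast of 39.0 kcal/mol for the barrier in electronic energy at B3LYP-D3/TZVP in the gas phase (above the reactant as the data set optimised it on its own) was 25.6 kcal/mol too low. On the new bond: the blind forecast of 1.88 Å for N5-C3 at the transition state was 0.41 Å too long. On the breaking bond at C1: the forecast of 2.02 Å for C1-N5 was 0.16 Å too long. On the place of the saddle point: the blind forecast that the transition state would be central holds: this is a central transition state.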